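`CS[C:7]1=[CH:1][C@@H:11]2[C:10](=O)[O:5][C@H:9]1[CH:2]=[C:8]2C(F)(F)F>>O=[C:10]=[O:5].CS[c:7]1[cH:9][cH:2][c:8](C(F)(F)F)[cH:11][cH:1]1`

`CS[C:7]1=[CH:1][C@@H:11]2[C:10](=O)[O:5][C@H:9]1[CH:2]=[C:8]2c1ccccc1>>O=[C:10]=[O:5].CS[c:7]1[cH:9][cH:2][c:8](-c2ccccc2)[cH:11][cH:1]1`

The two reactions drawn here belong to one class: read from left to right, each is a retro-Diels-Alder loss of carbon dioxide from the bicyclic adduct of a 2-pyrone and an alkyne.

Everything except one group is the same in the trifluoromethyl member and the phenyl member. Each reactant is a bridged lactone: a six-membered carbon ring with a two-atom ester bridge across it. The bridgeheads are C11 and C9, and the ester bridge consists of the carbonyl carbon C10, bonded to C11, and the ring oxygen O5, bonded to C9. Two other links join the bridgeheads, each a carbon-carbon double bond: C1-C7 and C8-C2. C7 carries a methylthio group and is bonded to C9.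

Two bonds break in both members: C11-C10 and C9-O5. The bridge comes away as carbon dioxide, and O5-C10 gains double-bond character. The six ring carbons stay joined and become a benzene ring. C11-C8, C11-C1, C2-C9 and C9-C7, drawn single in the reactant, gain double-bond character, while C8-C2 and C1-C7, drawn double, end as bonds of the benzene ring.

The one group that differs sits on C8: a trifluoromethyl group in the trifluoromethyl member, a phenyl ring in the phenyl member. C8 belongs to neither breaking bond. It is bonded directly to C11, a bridgehead that gives up C10, and it reaches the other bridgehead, C9, through C2. The products are carbon dioxide and a benzene ring with the methylthio group para to the group from C8, which makes the aryl product of the phenyl member a biphenyl.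

The numbers compared are electronic energies in the gas phase; which barrier is the lower is said only for gaps over 1.0 kcal/mol; either member's barrier starts from the reactant at its lowest located minimum; no structure is optimised anew for either level: the geometries are those of B3LYP-D3(BJ)/def2-SVP.

At B3LYP/def2-SVP one finds a barrier of 18.1 kcal/mol for the trifluoromethyl member and of 15.2 kcal/mol for the phenyl member, a gap of 2.9 kcal/mol with the phenyl member as the lower.

At B3LYP-D3(BJ)/def2-SVP the barrier is 17.8 kcal/mol for the trifluoromethyl member and 14.6 kcal/mol for the phenyl member, a gap of 3.2 kcal/mol with the phenyl member as the lower.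

The barriers move by -0.3 kcal/mol for the trifluoromethyl member and by -0.6 kcal/mol for the phenyl member between B3LYP/def2-SVP and B3LYP-D3(BJ)/def2-SVP; taken as the phenyl member's barrier less the trifluoromethyl member's, the gap is -2.9 kcal/mol at B3LYP/def2-SVP and -3.2 kcal/mol at B3LYP-D3(BJ)/def2-SVP, a move of 0.3 kcal/mol.

Among 329 counted pairs that 247 reactions of the class form, the sizes of the moves have these medians: 0.3 kcal/mol for a barrier, 0.1 kcal/mol for a gap; for eight of ten gaps the move is 0.3 kcal/mol or less; 126 of the pairs have a gap that is called at B3LYP/def2-SVP: at B3LYP-D3(BJ)/def2-SVP the order is kept in 116 of these, turned round in none and too close to call in 10; the class's count takes in this pair too.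

With a further pair of the class in view, what the gap is at B3LYP/def2-SVP serves as the estimate at B3LYP-D3(BJ)/def2-SVP, and eight of ten stay within 0.3 kcal/mol of that; a barrier by itself moves by 0.3 kcal/mol in the median, at least twice as far as a gap (0.1 kcal/mol); these numbers leave aside how near either level comes to the truth.

For this pair the gap's move is 0.3 kcal/mol: within the 0.3 kcal/mol that covers eight cases of ten; the phenyl member has the lower barrier at B3LYP/def2-SVP and at B3LYP-D3(BJ)/def2-SVP alike: the order holds.

How often such an estimate holds was counted on some computed cases of the class; for further cases it may hold less often.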